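Student: What happens when these two molecules react, and how high is the barrier?

Tutor: Let us begin with the drawing and take the labels slowly: `Cl[C:8]#[N+:5][N-:6]c1ccccc1.Cl[C:1]#[CH:4]>>Cl[c:8]1[n:5][n:6](-c2ccccc2)[cH:4][c:1]1Cl`. On one side stands `Cl[C:8]#[N+:5][N-:6]c1ccccc1`. Read its chain from the left: a chlorine, then C8, then N5, then N6, then the phenyl ring. A chlorine therefore sits on C8, and a triple bond joins C8 to N5, which carries the formal positive charge. N6 carries the formal negative charge and bears the phenyl group. On the other side stands the alkyne `[CH:4]#[C:1]Cl`, where C1 bears a chlorine and C4 bears a hydrogen.

Now compare both sides of the drawing. Two bonds form, C8-C1 and N6-C4. The chain gives three ring atoms, C8, N5 and N6, and the alkyne gives two, C1 and C4. The drawn product thus has a ring of five atoms: C8 is bound to C1, C1 to C4, C4 to N6, N6 to N5, and N5 back to C8. Each atom keeps its group: the chlorines stay on C8 and C1, the hydrogen on C4 and the phenyl group on N6.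

As drawn, from left to right, this step is a 1,3-dipolar cycloaddition of a nitrile imine to an alkyne.

One note on the numbers to come: the setting, unless another is named: electronic energy, B3LYP-D3(BJ)/def2-SVP, the gas phase, with a barrier measured from the complex of the two partners. Likewise, the charges are IAO charges and the bond orders are of Wiberg's kind, in the IAO basis.

How high is the barrier? In the calculation the climb comes out as a 7.5 kcal/mol barrier in electronic energy above the complex of the two partners at B3LYP-D3(BJ)/def2-SVP in the gas phase. Beside it stands a 9.8 kcal/mol barrier in electronic energy above the complex of the two partners at ωB97M-V/def2-TZVP//B3LYP-D3(BJ)/def2-SVP in the gas phase.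

Where does the transition state lie? The transition state lies at 17% of the stretch of the path in which the bonds change.

Is that transition state early or late? Early or late is judged here by the bond orders: on average the two forming bonds have come 13% of their way at the transition state (early under 40%, late over 60%), which makes it early; the place on the way, in per cent of the stretch, is a second measure.

Along the path the bonds change in one stage.

Now walk along the path, and keep your eye on C8-C1 and N6-C4: once 26% of the stretch of the path in which the bonds change lies behind, the electronic energy at B3LYP-D3(BJ)/def2-SVP in the gas phase has come to 6.3 kcal/mol above the complex of the two partners; C8-C1 measures 2.22 Å (bond order 0.31), N6-C4 measures 2.45 Å (0.23).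

Stay with the same four atoms, C8, C1, N6 and C4: once 74% of that stretch lies behind, the energy has come to -50.0 kcal/mol; C8-C1 measures 1.54 Å (bond order 1.05), N6-C4 measures 1.90 Å (0.84).

From the point at 74% of that stretch the energy has 62.0 kcal/mol yet to fall to the minimum at the product end of the path. For the step, the calculation gives a -112.0 kcal/mol reaction energy in electronic energy between the minima at the two ends of the path at B3LYP-D3(BJ)/def2-SVP in the gas phase.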